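`CCC[C:9]#[N+:4][S-:2].C1C[C:8](=[O:6])CCO1`

C9-C8 and S2-O6 have to be made in `CCC[C:9]#[N+:4][S-:2].C1C[C:8](=[O:6])CCO1>>CCC[C:9]1=[N:4][S:2][O:6][C:8]12CCOCC2`: what are the two partners, what happens at their reacting atoms, and how high is the barrier of this step? As drawn, from left to right, this step is a 1,3-dipolar cycloaddition of a nitrile sulfide to a carbonyl group. This way round is one of two ways in which these two partners could add; calculation alone does not settle which way such partners take in an experiment.

The nitrile sulfide `CCC[C:9]#[N+:4][S-:2]` is a chain of three atoms, C9, N4 and S2, with a triple bond between C9 and N4, a formal positive charge on N4 and a formal negative charge on S2. C9 carries a straight propyl chain. The ketone `C1C[C:8](=[O:6])CCO1` is a six-membered ring with one ether oxygen; its carbonyl carbon C8 stands opposite that oxygen, with a methylene group on each side, and O6 is the carbonyl oxygen. The new bonds join C9 to C8 and S2 to O6, the ends of the chain to the ends of the carbonyl group. C9-N4 drops to a double bond, and C8-O6 drops to a single bond. A new five-membered ring of C9, N4, S2, O6 and C8 results, and the formal charges are gone. C8 now bears O6, C9 and its two methylene groups, and is the spiro atom shared by the two rings.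

Geometries from B3LYP-D3(BJ)/def2-SVP; on them electronic energies in the gas phase, barriers from the separated molecules. At B3LYP-D3(BJ)/def2-SVP this step's barrier is 16.5 kcal/mol, at ωB97M-V/def2-TZVP 21.2 kcal/mol: a move by +4.7 kcal/mol. The moves of 52 steps computed alike in its class have the median +3.0 kcal/mol; eight of ten moves range from +2.0 kcal/mol to +4.0 kcal/mol: this step lies over the upper end of that span. Take what B3LYP-D3(BJ)/def2-SVP gives for the barrier of a next step computed alike, add the class's median, and the result estimates the ωB97M-V/def2-TZVP barrier within an allowance of 1.0 kcal/mol: among the steps counted the allowance covered eight of ten or more. With nothing added this step's barriers at B3LYP-D3(BJ)/def2-SVP and at ωB97M-V/def2-TZVP lie 4.7 kcal/mol apart; adding the median gives 19.5 kcal/mol and leaves 1.7 kcal/mol: outside the allowance. This step is not among the 52 steps counted.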